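What struck the forecaster first on seeing these two structures? Here they are, so you can look along with it: `C/[N+:9]([CH2-:6])=[CH:3]/C.C[C:7]#[C:4]c1cccnc1>>C[N:9]1[CH2:6][C:7](C)=[C:4](c2cccnc2)[C@H:3]1C`. As drawn, from left to right, this step is a 1,3-dipolar cycloaddition of an azomethine ylide to an alkyne. Partner A is `[CH2-:6]/[N+:9](C)=[CH:3]\C`, which bears C3, C6 and N9, and partner B is `C[C:7]#[C:4]c1cccnc1`, which bears C4 and C7.

The forecaster thought of partner A as a strongly nucleophilic dipole and of partner B as a moderately electron-poor alkyne. Now read the drawing for yourself. N9 carries the formal positive charge, C6 is a methylene end with the formal negative charge, and C3 bears a methyl group. On the alkyne, C7 bears a methyl group and C4 bears the pyridyl ring. Two bonds must form, C3-C4 and C6-C7, and that closes a ring of five atoms.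

Which end should bond more readily? The forecaster reasoned that charge should flow best from C6 into C7, since the negative charge building up would then sit on C4, beside a pyridyl ring that could spread it. C3 was thought to be less nucleophilic and harder to reach, with C4 shielded by the aryl ring. So the forecaster expected C6-C7 to be noticeably shorter than C3-C4 at the transition state. And where on the path should that transition state lie? The forecaster argued that a highly reactive dipole and a strongly exergonic step should put it early, with both forming bonds still long. What about the barrier? The forecaster reasoned that the reactivity of the ylide should help, and that the rotational and translational freedom lost on the way up should add to the cost in free energy.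

Now you can open the calculation, starting with the new bonds. In the optimised saddle point you find C3-C4 measuring 2.64 Å at the transition state. The forecast of 2.40 Å for C3-C4 turned out 0.24 Å too short. The partner bond comes out with C6-C7 measuring 2.33 Å. The forecast of 2.20 Å for C6-C7 turned out 0.13 Å too short, which counts as a hit. For scale, compare C3-C4 measuring 1.52 Å at the product end of the path and C6-C7 measuring 1.51 Å.

How far have these bonds come? By bond order is meant the Wiberg bond order in the IAO basis, by charge the IAO charge, at B3LYP-D3(BJ)/def2-SVP. At the saddle point you read C3-C4 with a bond order of 0.15 at the transition state and C6-C7 with a bond order of 0.28. Alongside these you find C3-N9 with a bond order of 1.38, C6-N9 with a bond order of 1.28 and C4-C7 with a bond order of 2.47. C3-C4 has made 15% of its change in bond order, and C6-C7 has made 26% of its change in bond order. On average the two forming bonds stand at 20% of their change in bond order. The blind forecast that the transition state would be early holds: the saddle point is early.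

Next, look at the frontier orbitals of the two partners: the gap from the HOMO of partner A to the LUMO of partner B at B3LYP-D3(BJ)/def2-SVP, 2.9 eV, is smaller than the gap from the HOMO of partner B to the LUMO of partner A at B3LYP-D3(BJ)/def2-SVP, 6.7 eV. Which partner gives and which takes? Partner A has given up 0.22 e of charge at the transition state, and partner B has taken up 0.22 e of charge at the transition state.

That leaves the energies. Here the level is ωB97X-D/def2-TZVP//B3LYP-D3(BJ)/def2-SVP in the gas phase, energies are told in free energy (harmonic, 1 M) and a barrier is measured from the complex of the two partners, save where something else is named. For the step as a whole, the computed result is a -68.5 kcal/mol reaction energy in free energy (harmonic, 1 M) between the minima at the two ends of the path at ωB97X-D/def2-TZVP//B3LYP-D3(BJ)/def2-SVP in the gas phase. And how high is the pass? The calculation gives a barrier of 12.7 kcal/mol in free energy (harmonic, 1 M) above the complex of the two partners at ωB97X-D/def2-TZVP//B3LYP-D3(BJ)/def2-SVP in the gas phase. The blind forecast of 18.0 kcal/mol for the barrier in free energy (harmonic, 1 M) above the complex of the two partners at ωB97X-D/def2-TZVP//B3LYP-D3(BJ)/def2-SVP in the gas phase turned out 5.3 kcal/mol too high.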